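Start at the reactant end of the path, with the bridged bicycle on the left of this scheme: `O=[C:7]1[O:4][C@@H:2]2[CH:11]=[CH:6][C@@:9]1(Cl)[C:1](Br)=[CH:5]2>>O=[C:7]=[O:4].Cl[c:9]1[cH:6][cH:11][cH:2][cH:5][c:1]1Br`. Two bridgehead carbons, C2 and C9, are joined by three bridges of two atoms each. One bridge runs through C11 and C6, a carbon-carbon double bond with a hydrogen on each end. A second runs through C5 and C1, again a double bond, with the bromine on C1. The third runs through O4 and C7, and C7 is a carbonyl carbon, so this bridge is an ester link. C2 holds a hydrogen and is bonded to O4. C9 holds the chlorine and is bonded to C7. The chlorine and the bromine therefore stand on neighbouring carbons, C9 and C1.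

On the right of the scheme stand two molecules: carbon dioxide, which contains C7 and O4, and a benzene ring built from C9, C6, C11, C2, C5 and C1, with chlorine on C9 and bromine on C1. Comparing the two sides, two bonds break, C9-C7 and C2-O4, and the bridge of C7 and O4 leaves as one unit. O4-C7 rises to a double bond. The two remaining bridges stay on C2 and C9 and become part of the ring. The bonds to chlorine and bromine are drawn alike on both sides.

The step drawn here, read from left to right, is a retro-Diels-Alder loss of carbon dioxide from the bicyclic adduct of a 2-pyrone and an alkyne.

Now for the energies and the bonds. In all that comes next, unless something else is named, an energy here is an electronic energy at B3LYP-D3(BJ)/def2-SVP in the gas phase, and a barrier is counted from the minimum at the reactant end of the path. Throughout, by bond order is meant the Wiberg bond order in the IAO basis.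

Look at C9-C7 and C2-O4 in the calculation: 25% into the stretch of the path in which the bonds change, the electronic energy at B3LYP-D3(BJ)/def2-SVP in the gas phase stands at 12.0 kcal/mol above the minimum at the reactant end of the path; C9-C7 is 1.75 Å long (bond order 0.68), C2-O4 is 1.79 Å long (0.60).

Where does the transition state lie on this stretch? The transition state comes at 35% of the stretch of the path in which the bonds change. Judged by how far the bond changes have come, the transition state is early.

How high is that transition state? The calculation gives a 13.5 kcal/mol barrier in electronic energy above the minimum at the reactant end of the path at B3LYP-D3(BJ)/def2-SVP in the gas phase. Beside it stands an 18.2 kcal/mol barrier in electronic energy above the minimum at the reactant end of the path at ωB97M-V/def2-TZVP//B3LYP-D3(BJ)/def2-SVP in the gas phase. The path runs in one stage.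

Then look again at C9-C7 and C2-O4: 97% into the stretch of the path in which the bonds change, the electronic energy at B3LYP-D3(BJ)/def2-SVP in the gas phase stands at 26.3 kcal/mol below the minimum at the reactant end of the path; C9-C7 is 2.40 Å long (bond order 0.07), C2-O4 is 2.29 Å long (0.03). The point at 97% of that stretch is not the path's end: its energy stands 31.2 kcal/mol above the minimum at the product end of the path. The step shows a reaction energy in electronic energy between the minima at the two ends of the path at B3LYP-D3(BJ)/def2-SVP in the gas phase that comes to -57.5 kcal/mol.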